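Notes to self on the closure of `C/C=C(N)/C=C(/C)N` to `CC1C2C(C)(N)C12N`. What the forecaster could see: the two drawn structures, the list of bonds that change, and the method. What it could not see: any energy, any distance, any bond order from the calculation.

The structures, with labels: `C/[CH:3]=[C:4](N)/[CH:7]=[C:8](/C)N>>C[CH:3]1[CH:7]2[C:4]1(N)[C:8]2(C)N`. The reactant is a chain of four reacting carbons, C3, C4, C7 and C8. C3 carries a methyl group, C4 an amino group, C7 only a hydrogen, and C8 both a methyl and an amino group. Two new bonds are needed: C4-C8 forms and C7-C3 forms. C4-C3 drops to a single bond, and C8-C7 drops to a single bond as well. The product has two three-membered rings that share one edge. The four reacting atoms make up a ring of four at the transition state.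

Now the forecast. The forecaster reasoned that closing a four-carbon pi system onto itself in this way is electronically disfavoured. It expected the product to lie well above the reactant, so the barrier should be very large compared with ordinary pericyclic steps. The forecaster thought the amino groups would take something off that barrier, since they should stabilise unpaired character on the carbons that carry them. On the geometry, the forecaster argued that closing C7-C3 would leave the unpaired character on C4 and C8, next to the nitrogen lone pairs. So it expected C7-C3 to be the shorter contact at the transition state and C4-C8 the longer one. The forecaster held that a product so high in energy should pull the transition state toward the product side, with both contacts expected to be already fairly short.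

Then the calculation, geometry first. The saddle point found has a single imaginary frequency of 326i cm-1, and its two new contacts come out as 1.64 Å for C4-C8 and 2.15 Å for C7-C3 at the transition state. For reference, the finished bonds are C4-C8 measuring 1.52 Å at the product end of the path and C7-C3 measuring 1.50 Å. In the imaginary mode, C7-C3 makes up 83% of the stretching of the two forming bonds in the imaginary mode.

A word on definitions before the electronic side: by bond order is meant the Wiberg bond order in the IAO basis, by charge the IAO charge. The calculation gives C4-C8 with a bond order of 0.73 at the transition state and C7-C3 with a bond order of 0.58. The two former double bonds appear as C4-C3 with a bond order of 1.22 and C8-C7 with a bond order of 1.09. As for how far things have gone, C4-C8 has made 80% of its change in bond order, while C7-C3 has made 60% of its change in bond order. The calculation also gives a synchronicity of 0.85 at the transition state, and along the path the bonds change in one stage. The charges I want to keep are those on the two hydrogen-bearing carbons. The calculation puts -0.23 e on C3 at the reactant end of the path and -0.26 e on C7. At the saddle point it gives -0.12 e on C3 at the transition state and -0.30 e on C7.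

Energies next, and the convention for them: energies are given in electronic energy at B3LYP-D3(BJ)/def2-SVP in the gas phase, unless something else is named, and a barrier is counted from the minimum at the reactant end of the path. The calculation gives a reaction energy of 40.3 kcal/mol in electronic energy between the minima at the two ends of the path at B3LYP-D3(BJ)/def2-SVP in the gas phase. For the height of the saddle point across methods, the same saddle point gives a barrier in electronic energy above the minimum at the reactant end of the path in the gas phase of 77.3 kcal/mol at M06-2X/def2-TZVP, 77.6 kcal/mol at ωB97M-V/def2-TZVP and 80.0 kcal/mol at B3LYP-D3(BJ)/def2-SVP.

Verdicts, item by item. On the barrier: the blind forecast of 55.0 kcal/mol for the barrier in electronic energy above the minimum at the reactant end of the path at B3LYP-D3(BJ)/def2-SVP in the gas phase came out 25.0 kcal/mol too low. On the contact between the two amino-bearing carbons: the blind forecast of 2.30 Å for C4-C8 at the transition state came out 0.66 Å too long. On the other contact: the forecast of 1.95 Å for C7-C3 came out 0.20 Å too short. On where the saddle point sits along the path: the blind forecast that the transition state would be late holds: the transition state is late.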